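`COc1ccccc1[C:4]1=[C:5](C)[CH2:7][C:6](=[O:3])[CH2:1]1>>COc1ccccc1[C:4]([C:5](C)=[CH2:7])=[CH2:1].[C-:6]#[O+:3]`

`CCOC(=O)[C:4]1=[C:5](C)[CH2:7][C:6](=[O:3])[CH2:1]1>>CCOC(=O)[C:4]([C:5](C)=[CH2:7])=[CH2:1].[C-:6]#[O+:3]`

The two reactions drawn here belong to one class: read from left to right, each is a cheletropic loss of carbon monoxide from a cyclic ketone to a diene.

The ring stays the same in the 2-methoxyphenyl member and the ethoxycarbonyl member: each starting material is a five-membered cyclic ketone with one carbon-carbon double bond and a methyl group on that double bond. Going round the ring as drawn, C6 carries O3 as the ketone and has a methylene on each side, C1 and C7. C7 is joined to C5, which bears the methyl group; C5 is double-bonded to C4, and C4 closes the ring to C1.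

The bond changes are also shared. C7-C6 breaks and C1-C6 breaks, and C6 leaves the ring with O3 attached. C7-C5 rises to a double bond, C4-C1 rises to a double bond, C6-O3 rises to a triple bond, and C5-C4 drops to a single bond.

The one group that is changed sits on C4. In the 2-methoxyphenyl member, C4 carries a benzene ring with a methoxy group on the carbon next to the point of attachment. In the ethoxycarbonyl member, C4 carries an ethyl ester through its carbonyl carbon. C4 is a ring atom of the starting double bond, and it is bonded to C1, one of the two carbons that part from C6.

Each member gives carbon monoxide and an open-chain diene. The diene runs C1, C4, C5, C7, with methylene ends at C1 and C7, the methyl group on C5 and the changed group on C4.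

Every barrier below is an electronic energy in the gas phase; for either member a barrier is the height above the reactant at its lowest located minimum; which barrier is the lower is said only for gaps over 1.0 kcal/mol; the energies at both levels rest on the geometries optimised at B3LYP-D3(BJ)/def2-SVP.

At M06-2X/def2-TZVP the barrier is 56.2 kcal/mol for the 2-methoxyphenyl member and 55.1 kcal/mol for the ethoxycarbonyl member, a gap of 1.1 kcal/mol with the ethoxycarbonyl member as the lower.

The 2-methoxyphenyl member's barrier stands at 58.3 kcal/mol and the ethoxycarbonyl member's at 57.7 kcal/mol at ωB97M-V/def2-TZVP; with 0.6 kcal/mol between the two, the barriers are too close to call.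

From M06-2X/def2-TZVP to ωB97M-V/def2-TZVP the 2-methoxyphenyl member's barrier moves by +2.1 kcal/mol and the ethoxycarbonyl member's by +2.6 kcal/mol; taken as the ethoxycarbonyl member's barrier less the 2-methoxyphenyl member's, the gap is -1.1 kcal/mol at M06-2X/def2-TZVP and -0.6 kcal/mol at ωB97M-V/def2-TZVP, a move of 0.5 kcal/mol.

Among 320 counted pairs that 264 reactions of the class form, the same change of level moves a barrier by 2.4 kcal/mol in the median and a pair's gap by 0.2 kcal/mol, sizes without sign; eight of ten gaps move by 0.4 kcal/mol or less; of the 144 pairs whose gap is called at M06-2X/def2-TZVP, the order at ωB97M-V/def2-TZVP is the same in 123, the reverse in none and too close to call in 21; the count takes in this pair too.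

When a further pair of the class is taken up, the gap at M06-2X/def2-TZVP carries over to ωB97M-V/def2-TZVP as it is, within 0.4 kcal/mol in eight cases of ten; a single barrier is another matter: its median move, 2.4 kcal/mol, is at least twice the gap's, 0.2 kcal/mol; the 0.4 kcal/mol comes from the spread of the gaps' moves and says nothing of the error of either level.

With 0.5 kcal/mol, the move of this pair's gap lies beyond the allowance of 0.4 kcal/mol; the order of the two is called at M06-2X/def2-TZVP and too close to call at ωB97M-V/def2-TZVP.

How often such an estimate holds was counted on some computed cases of the class; for further cases it may hold less often.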